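Which bonds change in the step `C=[CH2:5].C[C:4](=O)[NH2:1]>>C[CH:4]=O.C=[CH:5][NH2:1]`, how far is its barrier corrected, and what margin belongs on a further step of its class?

The ring of reacting atoms at the saddle point is a ring of four atoms: C4, N1, C5 and H5. In this step, as in every member of its class, a carbon-hydrogen bond forms, a carbon-nitrogen bond forms, a carbon-hydrogen bond breaks and a carbon-nitrogen bond breaks; the members are steps that start from two molecules, all from a public data set and recomputed here. The sorting looks at the changing bonds and at which of them share an atom, at nothing beyond in the molecules; the members hold up to 9 non-hydrogen atoms.

One partner is ethene, `C=[CH2:5]`, two carbons joined by a double bond, each carbon bearing two hydrogens. C5 is one of these carbons and H5 is one of its hydrogens, and beside H5 the atom C5 bears one further hydrogen and its doubly bonded methylene neighbour. The other partner is acetamide, `C[C:4]([NH2:1])=O`. Its carbonyl carbon is C4, which bears a methyl group, a doubly bonded oxygen and an amino group, and the nitrogen of that amino group is N1, with two hydrogens of its own. Two bonds break: C5-H5 in ethene and C4-N1 in acetamide. Two bonds form, each between atoms of different partners: C4-H5 and N1-C5. What is new in the products lies at the two carbons. In acetaldehyde, `C[CH:4]=O`, C4 now bears the former H5 where the amide had its amino group, and in vinylamine, `C=[CH:5][NH2:1]`, C5 now bears the amino group where ethene had H5.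

The two barriers told here count from the separated molecules; in this class two molecules meet at the saddle point; all at B3LYP-D3(BJ)/def2-SVP, geometries and harmonic frequencies too, as ideal gases at 298.15 K and 1 atm each. A free energy of activation holds more than the electronic barrier: the changes in zero-point energy and thermal enthalpy, and the entropy change times minus the temperature. In electronic energy the barrier is 77.5 kcal/mol, in free energy 89.3 kcal/mol: this step's correction comes to +11.8 kcal/mol. +13.5 kcal/mol is the entropy term by itself: where two molecules moved and turned freely, one unit does so at the saddle point, and the rest has become vibration. The class is counted over 60 steps: their median correction is +11.3 kcal/mol, and four in five of them fall between +8.1 kcal/mol and +12.3 kcal/mol; the step told here lies inside that range. On a further step of the class add 11.3 kcal/mol to the electronic barrier and keep a margin of 3.2 kcal/mol: that held in at least four of five counted steps. Tried on this step: 77.5 kcal/mol and 11.3 kcal/mol add up to 88.8 kcal/mol; the calculation gives 89.3 kcal/mol: 0.5 kcal/mol off, inside the margin. B3LYP-D3(BJ)/def2-SVP puts this step's electronic barrier too low: on the same geometries ωB97M-V/def2-TZVP gives 85.3 kcal/mol.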